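Groups first, straight off the drawing: `CC(C)c1ccc(cc1)-c1nc(N)nc(c1)-c1c([c:1]c(cc1)OCc1cn(Cc2ccc(cc2)Br)nn1)OC[CH:6]=[CH2:8]>>c1(Cn2cc(nn2)COc2[c:1]3[CH2:8][CH:6]COc3c(cc2)-c2cc(-c3ccc(C(C)C)cc3)nc(n2)N)ccc(Br)cc1`. C1 bears no substituent and sits between two ring carbons that each carry an ether oxygen. One of those oxygens holds the triazolylmethyl group and the other holds the allyl group. The ring carbon beyond the allyl ether position carries the aminopyrimidine. In the allyl group, C6 is the inner alkene carbon, joined to the methylene on oxygen, and C8 is the terminal alkene carbon. C8-C1 forms and C8-C6 drops to a single bond. In the product, C6 carries the open valence.

As drawn, the step is a six-membered ring closure by an aryl radical on an allyl group.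

The forecaster reasoned that the aryl radical would be very reactive. It expected a small intrinsic barrier because a strong new bond would replace a pi bond. It thought the short tether would hinder this closure, since the link through oxygen would have to bend. The forecaster also assumed that the allyl group would need to turn toward C1, which would add a little to the barrier. It expected an early transition state, and it concluded that the forming bond would be long there.

So how far apart are the reacting atoms? The calculation returns a C8-C1 distance of 2.36 Å in the transition state, with C8-C6 at 1.34 Å at the saddle point. The guess of 2.32 Å for C8-C1 ended up 0.04 Å too short. For the alkene bond, the flanking geometries give C8-C6 of length 1.32 Å at the path's reactant end and C8-C6 at 1.48 Å at the path's end.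

Now the energies. Here, gas-phase electronic energy is meant, counted from the reactant-side minimum. Behind both energies and geometries stands the neural network potential OrbMol v2. Computed, the climb is a barrier that comes to 4.9 kcal/mol. The blind forecast of 8.0 kcal/mol for the barrier turned out 3.1 kcal/mol too high. Where does the product lie? The energy balance of the step is a -41.8 kcal/mol reaction energy from the first minimum to the last. The barrier belongs to one starting conformer. The potential imitates ωB97M-V/def2-TZVPD.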